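`C=[CH:5][C:4](=C)/[N:9]=[CH:7]\C`

How far does the barrier of a step like this one shift between two kinds of calculation, and what should I allow for on the next step of its kind?

Start with the drawing, where C4 and C5 are neighbouring carbons of a diene and N9 sits directly on C4: `C=[CH:5][C:4](=C)/[N:9]=[CH:7]\C>>C=[CH:5]/[N+:9]([C-:4]=C)=[CH:7]/C`. The steps of one class all share one pattern of changing bonds between the same elements; in this step a carbon-nitrogen bond forms and a carbon-carbon bond breaks; the members are steps that start from one molecule, taken from two public data sets and computed anew. In the steps of one class the same bonds change and the same ones share an atom; the members have at most 10 non-hydrogen atoms.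

The reactant is an open-chain imine whose nitrogen is attached to a diene. C4 bears no hydrogen: it has a double bond to a methylene end and single bonds to C5 and N9. C5 bears one hydrogen and a double bond to a methylene end of its own, which makes it the attached carbon of a vinyl group on C4. N9 has a double bond to C7, and C7 bears one hydrogen and a methyl group.

In the step, the new bond C5-N9 forms and C4-C5 breaks, so the vinyl group passes from C4 to the neighbouring N9. The product is a neutral molecule with two formal charges: N9 now bears the vinyl group, C4 and C7 and has a formal positive charge, and C4, left with its methylene end and N9, has a formal negative charge.

On geometries from B3LYP-D3(BJ)/def2-SVP throughout: electronic energies in the gas phase, with barriers from the minimum at the reactant end of the path. This step's barrier is 86.0 kcal/mol at B3LYP-D3(BJ)/def2-SVP and 93.2 kcal/mol at ωB97M-V/def2-TZVP: it moves by +7.2 kcal/mol. Eight of ten of the 297 steps of its class computed alike show a move between -5.2 kcal/mol and +5.7 kcal/mol, with a median of -1.9 kcal/mol: this step lies over the upper end of that span. Here the allowance outweighs the class's median move, -1.9 kcal/mol; take the barrier at B3LYP-D3(BJ)/def2-SVP of a next step computed alike and add the median of its class; the barrier at ωB97M-V/def2-TZVP should lie within 7.6 kcal/mol of that: the sum lay that near in eight of ten or more of the steps counted. This step's own two misses: 7.2 kcal/mol with nothing added, 9.1 kcal/mol with the median added (84.1 kcal/mol against 93.2 kcal/mol); the second is outside the allowance; here the barrier at B3LYP-D3(BJ)/def2-SVP taken as it is lies nearer than the sum. The 297 steps counted include this step.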